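`Fc1c(F)c(F)c([C:6]([CH+][CH:2]=[CH2:9])=[CH2:5])c(F)c1F>>Fc1c(F)c(F)c([C:6]2=C[CH+:2][CH2:9][CH2:5]2)c(F)c1F`

`CC(C)(C)[C:6]([CH+][CH:2]=[CH2:9])=[CH2:5]>>CC(C)(C)[C:6]1=C[CH+:2][CH2:9][CH2:5]1`

One class holds both reactions shown: taken from left to right as drawn, either one is a 4 pi electrocyclic ring closure of a pentadienyl cation.

A single group separates the two reactions: C6 bears a pentafluorophenyl group in the pentafluorophenyl member and a tert-butyl group in the tert-butyl member. Each left-hand side is an open chain of five carbon atoms in the sequence C5, C6, an unlabelled carbon, C2, C9. Its two double bonds are C6-C5 and C9-C2, and the formal positive charge stands on the unlabelled carbon, between C6 and C2. Each right-hand side is a ring of these five carbon atoms, with the formal positive charge on C2. The bond changes are the same in both members. The chain ends C5 and C9 become joined: C9-C5 is the new bond, and it closes the five-membered ring. C6-C5 drops to a single bond, and C9-C2 drops to a single bond. The bond between C6 and the unlabelled carbon is single on the left-hand side and double on the right-hand side. No pair of atoms bonded on the left-hand side is unbonded on the right-hand side. The varied group is attached directly to C6 on both sides: it stands on an atom whose bonds change. On the right-hand side this atom is a ring member, and the group lies outside the ring. C6 is the neighbour of C5, an end of the new bond. C9 and C2 stand further off from the group.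

Reactants and products keep their gas-phase structures, and the solvent model is applied to these in a single-point calculation; one definition serves both members: right-hand side less left-hand side, taken between the reactant and the product, each at its lowest located minimum; the four reaction energies are electronic energies, computed at B3LYP-D3(BJ)/def2-SVP; which member has the lower, that is the more negative, reaction energy is said only for differences above 1.0 kcal/mol. In the gas phase the pentafluorophenyl member shows a reaction energy of -34.4 kcal/mol, the tert-butyl member one of -30.9 kcal/mol; the difference comes to 3.5 kcal/mol, and the lower value belongs to the pentafluorophenyl member. In a conductor-like polarizable continuum model of toluene the reaction energy of the pentafluorophenyl member is -31.8 kcal/mol and that of the tert-butyl member -30.8 kcal/mol; with a difference of 1.0 kcal/mol no lower member is named. The difference, the tert-butyl member's reaction energy less the pentafluorophenyl member's, is itself a reaction energy: that of a formal exchange, the tert-butyl member's reaction run forwards and the pentafluorophenyl member's run backwards. Putting the conductor-like model of toluene in place of the gas phase shifts the pentafluorophenyl member's reaction energy by +2.6 kcal/mol and the tert-butyl member's by +0.1 kcal/mol; the difference was +3.5 kcal/mol and becomes +1.0 kcal/mol: a change of 2.5 kcal/mol. From 33 reactions of this class 46 pairs were formed and counted: by size, reaction energies shift by 2.6 kcal/mol in the median and differences change by 1.1 kcal/mol; eight in ten differences change by no more than 2.0 kcal/mol; for the 44 pairs that can be ranked in the gas phase, the ranking in the conductor-like model of toluene is the same in 43, reversed in none and too close to call in 1; this pair was itself counted for the class. Given a further pair from this class, take the difference in the conductor-like model of toluene to be its value in the gas phase: within 2.0 kcal/mol of that value eight times out of ten; in 43 of the 44 ranked pairs the lower member stays the same; for a single reaction energy the median shift is 2.6 kcal/mol: at least twice a difference's 1.1 kcal/mol; what is measured is the change of medium, not the error of the continuum model. In this pair the difference changes by 2.5 kcal/mol, outside the rule's 2.0 kcal/mol; the ranking that can be given in the gas phase, with the pentafluorophenyl member lower, is too close to call in the conductor-like model of toluene.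

How often such an estimate holds was counted on some computed cases of the class; for further cases it may hold less often.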